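The bonds to account for in `CC(C)(C)O[C:2]1=[C:1](C)[N:3](C)[C:5](=[O:4])[C:7]1=O>>CC(C)(C)O[C:2](/[C:1](C)=[N:3]/C)=[C:7]=O.[C-:5]#[O+:4]` all exist at the outset: N3-C5 and C5-C7 break, and no bond forms between atoms that start apart. The two bonds that break share one atom, C5. The reactant `C[C:1]1=[C:2](OC(C)(C)C)[C:7](=O)[C:5](=[O:4])[N:3]1C` is a five-membered ring of C1, C2, C7, C5 and N3. C1 bears a methyl group and is double-bonded to C2, C2 bears the tert-butoxy group, and N3 bears a second methyl group. C5 and C7 are neighbouring carbonyl carbons: C5 carries O4 and is the amide carbon on N3, and C7 is a ketone carbon on C2.

The two ring bonds of C5 are its whole link to the rest of the molecule. Once both are gone, C5 and O4 leave as carbon monoxide, `[C-:5]#[O+:4]`, and the four remaining ring atoms stand in an open chain running N3, C1, C2, C7. Counting bonds in the drawn structures gives the rest. N3 is left with two neighbours, C1 and its methyl carbon, and N3-C1 rises to a double bond. C7 is left with C2 and its own oxygen, and C7-C2 rises to a double bond. C2-C1 drops to a single bond. C5-O4 rises to a triple bond as drawn.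

The organic product `C/[N:3]=[C:1](\C)[C:2](=[C:7]=O)OC(C)(C)C` therefore holds an imine at N3 and C1 and a ketene at C2 and C7, with the tert-butoxy group still on C2 and the methyl groups still on C1 and N3. All six changes belong to the same step, and a ring of five atoms has become a chain and a small molecule. How high does the saddle point of this step lie?

Each number in a solvent rests on single points at the gas-phase geometries, in electronic energy at B3LYP-D3(BJ)/def2-SVP, and is set against the gas phase; the barrier is counted from the minimum at the reactant end of the path; up to 0.5 kcal/mol counts as about the same. For the opening of the ring and the release of C5 and O4, the calculation gives a barrier of 51.9 kcal/mol in the gas phase. In acetonitrile the conductor-like model raises the barrier by 5.7 kcal/mol and SMD raises it by 7.2 kcal/mol. In toluene the conductor-like model raises the barrier by 3.0 kcal/mol and SMD raises it by 4.6 kcal/mol. Acetonitrile leaves the barrier 2.7 kcal/mol above where toluene leaves it, both in the conductor-like model. Charges are IAO charges. The labelled atoms are the five ring atoms as drawn, C1, C2, C7, C5 and N3, and the oxygen O4 on C5, and at them N3-C5 and C5-C7 break and the bond orders of N3-C1, C5-O4, C7-C2 and C2-C1 change. At the transition state the labelled atoms bear 0.14 e less charge, signs aside, than at the reactant end of the path. Take 100 steps computed alike whose labelled atoms bear over 0.10 e less charge, signs aside, at the transition state: acetonitrile in the conductor-like model lowers the barrier in 31 of them, leaves it about the same in 35 and raises it in 34; this step is among the 34 with the higher barrier; in SMD acetonitrile raises this step's barrier.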